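What could a forecaster see here, and what not? The forecaster saw the structures and the bonds that change; it saw no number of the calculation. The reaction as drawn is `FC(F)[CH2:4][OH:1].c1csc([CH:8]=[O:6])c1>>FC(F)[CH:4]=[O:1].c1csc([CH2:8][OH:6])c1`. As drawn, from left to right, this step is an uncatalysed transfer of two hydrogens from an alcohol to a carbonyl group. Partner A is `[OH:1][CH2:4]C(F)F`, which bears H1, O1, H4 and C4, and partner B is `[O:6]=[CH:8]c1cccs1`, which bears O6 and C8. The drawing settles the bookkeeping: O1-H1 and H4-C4 break, H1-O6 and H4-C8 form, C4-O1 rises to a double bond and C8-O6 drops to a single bond. C4 carries a difluoromethyl group, and C8 is attached to a thiophene ring of five atoms.

What could be said from that alone? The forecaster reasoned that a transfer with no metal, acid or base to mediate would have to disturb both polar bonds at once. It reasoned that the difluoromethyl group on C4 would disfavour the departure of H4. It thought that the thiophene ring would stabilise the aldehyde and make C8 a reluctant place for H4 to land. Both effects should make the step endothermic, and such a step should have a transition state displaced toward the products. The forecaster concluded that the transition state would be late and that the barrier would stand somewhat above the bare cost of the exchange. For the geometry it expected H1 close to midway between the two oxygens and slightly nearer O6. It expected H4 to be well bonded to C8 already.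

What has to be known first is how many events the path holds. The path has a single stage. The saddle point carries a single imaginary frequency of 1241i cm-1. Where do the two travelling hydrogens sit there? The optimised structure has an H4-C8 distance of 1.36 Å at the transition state. The forecast of 1.38 Å for H4-C8 came out 0.02 Å too long, which counts as a hit. The calculation finds an H1-O6 distance of 1.11 Å. The forecast of 1.20 Å for H1-O6 came out 0.09 Å too long, which counts as a hit.

Those distances say where the hydrogens arrive; what of the bonds they leave? The path opens with an H4-C4 distance of 1.11 Å at the reactant end of the path and arrives at an H4-C4 distance of 1.33 Å at the transition state. For the other breaking bond the figures are an O1-H1 distance of 0.98 Å at the reactant end of the path and an O1-H1 distance of 1.31 Å at the transition state.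

A geometry is still no height. How high is the climb? Unless something else is named, an energy here is an enthalpy at ωB97M-V/def2-TZVP on geometries from B3LYP-D3(BJ)/def2-SVP in the gas phase and a barrier is counted from the complex of the two partners. One figure for the climb is a 27.0 kcal/mol barrier at B3LYP-D3(BJ)/def2-SVP in the gas phase, in electronic energy, above the separated molecules. The figure to test is a 36.3 kcal/mol barrier at ωB97M-V/def2-TZVP//B3LYP-D3(BJ)/def2-SVP in the gas phase, in enthalpy, above the complex of the two partners. The blind forecast of 42.0 kcal/mol for the barrier in enthalpy above the complex of the two partners at ωB97M-V/def2-TZVP//B3LYP-D3(BJ)/def2-SVP in the gas phase came out 5.7 kcal/mol too high. What does the saddle point cost each partner? The electronic distortion energy of partner B at B3LYP-D3(BJ)/def2-SVP in the gas phase, 15.9 kcal/mol, is smaller than that of partner A, 65.3 kcal/mol. Set against that stands an electronic interaction energy of -54.1 kcal/mol between the two distorted partners at the transition state at B3LYP-D3(BJ)/def2-SVP in the gas phase. And the two ends of the path? The step as a whole carries a reaction energy of 11.9 kcal/mol at ωB97M-V/def2-TZVP//B3LYP-D3(BJ)/def2-SVP in the gas phase, in enthalpy, between the minima at the two ends of the path.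

How far has each bond come? Charges are IAO charges and bond orders are Wiberg bond orders in the IAO basis, at B3LYP-D3(BJ)/def2-SVP. At the saddle point the forming bonds show an H4-C8 bond order of 0.44 at the transition state and an H1-O6 bond order of 0.54. The breaking ones show an H4-C4 bond order of 0.47 and an O1-H1 bond order of 0.33. The two carbon-oxygen bonds stand at a C4-O1 bond order of 1.36 and a C8-O6 bond order of 1.24. What do those orders mean against the full change from one end of the path to the other? H4-C8 has covered 48% of the way to its product bond order, and H1-O6 has covered 63% of the way to its product bond order. H4-C4 has covered 50% of the way to its product bond order, and O1-H1 has covered 62% of the way to its product bond order. On average the four forming and breaking bonds stand at 56% of their change in bond order. The blind forecast that the transition state would be late does not hold: this is a central transition state.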